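`OCC1C[O:9][CH2:4]1`

Take the bonds to be made and broken, H4a-H4b on one side, C4-H4a and C4-H4b on the other, in this step: `OCC1C[O:9][CH2:4]1>>[H][H].OC[C@H]1C[O+:9]=[C-:4]1`. Its class: steps of two public data sets, computed anew, in which bonds between the same elements form, break and change their order in the same pattern. What is the reactant? Read `OCC1C[O:9][CH2:4]1` and you find an oxetane, a four-membered ring of three carbons and one oxygen. That oxygen is O9. C4 is a ring methylene carbon, bonded to O9 and to the ring carbon that carries a hydroxymethyl group. O9 has a second ring methylene carbon as its other neighbour, and it bears no hydrogen. Where do the two hydrogens that react sit? Both H4a and H4b stand on C4, so this one carbon gives up both of them. C4-H4a breaks and C4-H4b breaks, while H4a-H4b forms, and the pair leaves as dihydrogen, `[H][H]`. What becomes of the ring? Look at the second product, `OC[C@@H]1[C-:4]=[O+:9]C1`. The four-membered ring is still there, and the hydroxymethyl group stands where it stood. What is new lies at the reacting atoms: O9-C4 rises to a double bond, C4 now bears no hydrogen and a formal negative charge, and O9 bears a formal positive charge. What shape do the reacting atoms take at the saddle point? There, C4, H4a and H4b form a ring of three atoms, and O9-C4 lies outside that ring. On geometries from B3LYP-D3(BJ)/def2-SVP throughout: electronic energies in the gas phase, with barriers from the minimum at the reactant end of the path. 87.3 kcal/mol at B3LYP/def2-SVP, 86.8 kcal/mol at B3LYP-D3(BJ)/def2-SVP: this step's barrier moves by -0.5 kcal/mol between the two. Its class, 75 steps computed alike, has a median of -0.7 kcal/mol for that change, with eight of ten from -0.9 kcal/mol to -0.5 kcal/mol: this step lies at the upper edge of that span. A next step of this class computed alike: its barrier at B3LYP/def2-SVP plus the class's median, give or take 0.2 kcal/mol, is what to expect at B3LYP-D3(BJ)/def2-SVP: it held in eight of ten or more of these steps. For this step too the sum came within the allowance: 86.6 kcal/mol, 0.2 kcal/mol from its barrier at B3LYP-D3(BJ)/def2-SVP; with nothing added the two barriers lie 0.5 kcal/mol apart; this step is itself among the 75 steps counted.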